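On seeing the two structures, the forecaster thought of a thermal closure of two double bonds into a small ring. Let me put the molecules before you: partner A is `C/[CH:9]=[CH:3]/O`, which bears C3 and C9, and partner B is `C[C:4](=[O:8])O`, which bears C4 and O8. The labelled reaction is `C[C:4](O)=[O:8].C/[CH:9]=[CH:3]/O>>C[C@:4]1(O)[O:8][C@@H:9](C)[C@@H:3]1O`. Read it with me. C4 is the carbonyl carbon of partner B and carries a methyl group and a hydroxyl group. O8 is the carbonyl oxygen. C3 bears the hydroxyl group of partner A, and C9 bears its methyl group. The new bond C4-C3 forms, and the new bond O8-C9 forms. The product `C[C@@H]1O[C@](C)(O)[C@H]1O` holds a ring of four atoms, three carbons and one oxygen. No hydrogen changes its place.

What did the forecaster make of this pairing? The forecaster reasoned that the carbon remote from the hydroxyl group would be the nucleophilic end of the enol. It reasoned that the carbonyl carbon would be the electrophilic site of the acid and that the carbonyl oxygen would be the nucleophilic one. The forecaster concluded that the required pairing would bring like to like. It therefore expected no charge-separated route to be open. A closure of two double bonds on the same face was expected to be disfavoured in itself, so the forecaster expected the barrier to lie above that of a polar addition. The forecaster thought that donation from the hydroxyl and methyl groups would keep the barrier from going higher still.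

And the geometry of the saddle point? The forecaster argued that neither new bond would have a polar head start, so the two should form at comparable stages. It expected the carbon-carbon bond to be somewhat further along, since the forecaster judged the carbonyl carbon to be the most reactive site present. Both bonds were expected to be longer than in the product. The forecaster inferred that the transition state would lie in the middle of the path.

Now you can turn to the calculation, starting with distances. The reacting atoms form a ring of four atoms at the saddle point, and the optimised structure there has C4-C3 at 1.96 Å at the transition state. On this carbon-carbon distance, the forecast of 2.05 Å for C4-C3 came out 0.09 Å too long, which counts as a hit. The other closing contact appears as O8-C9 at 2.03 Å. The forecast of 2.15 Å for O8-C9 came out 0.12 Å too long, which counts as a hit. For reference, the finished ring shows C4-C3 at 1.56 Å at the product end of the path and O8-C9 at 1.45 Å.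

How high is the climb? A convention is needed before any energy: barriers are counted from the complex of the two partners; unless something else is named they are given in electronic energy, in the gas phase, at M06-2X/def2-TZVP//B3LYP-D3(BJ)/def2-SVP. The computed path leads over a barrier in electronic energy above the complex of the two partners at M06-2X/def2-TZVP//B3LYP-D3(BJ)/def2-SVP in the gas phase that comes to 68.5 kcal/mol. As for that height, the blind forecast of 45.0 kcal/mol for the barrier in electronic energy above the complex of the two partners at M06-2X/def2-TZVP//B3LYP-D3(BJ)/def2-SVP in the gas phase came out 23.5 kcal/mol too low.

How far have the bonds come at the top? One more convention: bond orders are Wiberg bond orders in the IAO basis and charges are IAO charges, at B3LYP-D3(BJ)/def2-SVP. In these terms, C4-C3 has covered 48% of the way to its product bond order at the transition state, and O8-C9 has covered 32% of the way to its product bond order. Over the pair, the two forming bonds have made 40% of their change in bond order on average. Where along the path does that put the saddle point? Here the blind forecast that the transition state would be central holds: this is a central transition state.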